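Look at what sits on the reacting atoms in `CC(=O)O/[CH:9]=[CH:1]/[CH:2]=[CH2:6].C[C:8]#[C:5]C#N>>CC(=O)O[C@H:9]1[CH:1]=[CH:2][CH2:6][C:8](C)=[C:5]1C#N`. You see the acetoxy group on C9 and a bare methylene end at C6. On the other partner, C5 bears the cyano group and C8 bears a methyl group.

What has to change? C6-C8 and C9-C5 form, so a six-membered ring closes. C2-C1 rises to a double bond, C1-C9 and C6-C2 drop to single bonds, and C8-C5 drops to a double bond. The step drawn here, read from left to right, is a Diels-Alder reaction with an alkyne as the dienophile.

How high should the barrier be? The forecaster reasoned that the oxygen on C9 would raise the diene's highest occupied orbital and the cyano group on C5 would lower the alkyne's empty orbital. It reasoned that a sluggish alkyne and the cost of reaching the s-cis form would push the barrier up, while the match of the two groups should pull it down. The forecaster expected the reaction to release energy because pi bonds would be traded for sigma bonds.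

Now fix your convention: unless the sentence names something else, read every energy as electronic energy at ωB97M-V/def2-TZVP on geometries from B3LYP-D3(BJ)/def2-SVP in the gas phase and every barrier as measured from the separated molecules. The climb to the saddle point comes out as a barrier of 19.0 kcal/mol in electronic energy above the separated molecules at ωB97M-V/def2-TZVP//B3LYP-D3(BJ)/def2-SVP in the gas phase. The blind forecast of 22.0 kcal/mol for the barrier in electronic energy above the separated molecules at ωB97M-V/def2-TZVP//B3LYP-D3(BJ)/def2-SVP in the gas phase was 3.0 kcal/mol too high.

What is zero-point energy? It is the vibrational energy that a molecule keeps even at absolute zero. Including it, the calculation has a barrier of 20.6 kcal/mol in electronic energy with zero-point energy above the separated molecules at ωB97M-V/def2-TZVP//B3LYP-D3(BJ)/def2-SVP in the gas phase. The next rung is enthalpy, with a barrier of 19.7 kcal/mol in enthalpy above the separated molecules at ωB97M-V/def2-TZVP//B3LYP-D3(BJ)/def2-SVP in the gas phase.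

And free energy? Here you meet a barrier of 33.6 kcal/mol in free energy (harmonic, 1 atm) above the separated molecules at ωB97M-V/def2-TZVP//B3LYP-D3(BJ)/def2-SVP in the gas phase. Put as a shift, at B3LYP-D3(BJ)/def2-SVP in the gas phase, free energy (harmonic, 1 atm) in place of electronic energy raises the barrier, counted from the separated molecules, by 14.6 kcal/mol. Treating the low modes separately gives a barrier of 33.8 kcal/mol in free energy (low modes after Grimme, 1 atm) above the separated molecules at ωB97M-V/def2-TZVP//B3LYP-D3(BJ)/def2-SVP in the gas phase. Changing the standard state gives a barrier of 31.7 kcal/mol in free energy (harmonic, 1 M) above the separated molecules at ωB97M-V/def2-TZVP//B3LYP-D3(BJ)/def2-SVP in the gas phase. Both changes at once give a barrier of 31.9 kcal/mol in free energy (low modes after Grimme, 1 M) above the separated molecules at ωB97M-V/def2-TZVP//B3LYP-D3(BJ)/def2-SVP in the gas phase.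

Where does the step lead? The path ends with a reaction energy of -60.9 kcal/mol in electronic energy between the minima at the two ends of the path at ωB97M-V/def2-TZVP//B3LYP-D3(BJ)/def2-SVP in the gas phase. The same two minima show a reaction energy of -56.6 kcal/mol in electronic energy between the minima at the two ends of the path at B3LYP-D3(BJ)/def2-SVP in the gas phase. The separated molecules give a reaction energy of -63.5 kcal/mol in electronic energy between the separate, relaxed molecules of the two sides at ωB97M-V/def2-TZVP//B3LYP-D3(BJ)/def2-SVP in the gas phase. The blind forecast of -47.0 kcal/mol for the reaction energy in electronic energy between the separate, relaxed molecules of the two sides at ωB97M-V/def2-TZVP//B3LYP-D3(BJ)/def2-SVP in the gas phase was 16.5 kcal/mol too high.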